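In `CCC[NH2+:8][BH3-:1].C[C:4](c1ncco1)=[O:7]>>CCC[NH:8][BH2:1].C[C@@H:4](c1ncco1)[OH:7]`, the left side pairs two molecules. N8 carries a propyl chain, the hydrogen H8 and the boron B1, and B1 holds H1 beside two further hydrogens; as drawn, N8 has a formal plus charge and B1 a formal minus charge. C4 carries a methyl group, the oxygen O7 by a double bond, and a five-membered ring through the ring carbon that stands between the ring nitrogen and the ring oxygen.

Which bonds change? H8 passes from N8 to O7, and H1 passes from B1 to C4. H8-N8 breaks and B1-H1 breaks, H8-O7 forms and H1-C4 forms, and C4-O7 drops to a single bond. B1 and N8 stay joined on the right side. As drawn, from left to right, this step is a transfer of two hydrogens from an amine borane to a carbonyl group.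

How high is the saddle point of this step? The saddle point and the minima on both sides were optimised at B3LYP-D3(BJ)/def2-SVP. The setting, unless another is named: electronic energy, B3LYP-D3(BJ)/def2-SVP, the gas phase, with a barrier measured from the separated molecules. On these structures the step has a 1.7 kcal/mol barrier above the separated molecules, in electronic energy at B3LYP-D3(BJ)/def2-SVP in the gas phase.

And with the complex of the two partners as the starting point? The step then has a 15.7 kcal/mol barrier above the complex of the two partners, in electronic energy at B3LYP-D3(BJ)/def2-SVP in the gas phase. Counted from the complex of the two partners the barrier in electronic energy at B3LYP-D3(BJ)/def2-SVP in the gas phase is 14.0 kcal/mol higher than counted from the separated molecules. One caution: in a basis of this size each partner borrows the other's basis functions once the two are close, which lowers the complex and the transition state by a few kcal/mol against the separated molecules (basis-set superposition).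

What do other levels make of the same saddle point? Each of them is a single point on the structures above, with the minima on both sides treated alike. The one that keeps the basis set of the optimisation comes next, and with it the step has a 3.2 kcal/mol barrier above the separated molecules, in electronic energy at ωB97X-D/def2-SVP//B3LYP-D3(BJ)/def2-SVP in the gas phase. Then comes the remaining one, with its own basis set, and the saddle point carries a 7.4 kcal/mol barrier above the separated molecules, in electronic energy at ωB97M-V/def2-TZVP//B3LYP-D3(BJ)/def2-SVP in the gas phase.

What about the step as a whole, from the separate molecules on the left to those on the right? On the optimised structures themselves the step has a reaction energy of -18.2 kcal/mol between the separate, relaxed molecules of the two sides, in electronic energy at B3LYP-D3(BJ)/def2-SVP in the gas phase. The level that keeps the basis set gives a reaction energy of -20.1 kcal/mol between the separate, relaxed molecules of the two sides, in electronic energy at ωB97X-D/def2-SVP//B3LYP-D3(BJ)/def2-SVP in the gas phase. The remaining one gives a reaction energy of -20.4 kcal/mol between the separate, relaxed molecules of the two sides, in electronic energy at ωB97M-V/def2-TZVP//B3LYP-D3(BJ)/def2-SVP in the gas phase.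

How large is each shift of the barrier against the geometry's own level? For the level that keeps the basis set, in electronic energy in the gas phase, the change from B3LYP-D3(BJ)/def2-SVP to ωB97X-D/def2-SVP//B3LYP-D3(BJ)/def2-SVP raises the barrier, counted from the separated molecules, by 1.5 kcal/mol. For the remaining one, in electronic energy in the gas phase, the change from B3LYP-D3(BJ)/def2-SVP to ωB97M-V/def2-TZVP//B3LYP-D3(BJ)/def2-SVP raises the barrier, counted from the separated molecules, by 5.7 kcal/mol.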